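`CC(=O)OC[C:3]([C-:7](C#N)[N+:2](c1ccccc1)=[CH2:4])=[O:1]`

Both reactions share one core. N2 bears a formal positive charge and carries a phenyl group and a methylene end, C4, joined to it by a double bond. C7 bears a formal negative charge, carries a cyano group, and links N2 to the carbonyl carbon C3, whose oxygen is O1. The acetoxymethyl member shows the whole change as drawn: `CC(=O)OC[C:3]([C-:7](C#N)[N+:2](c1ccccc1)=[CH2:4])=[O:1]>>CC(=O)OC[C:3]1=[C:7](C#N)[N:2](c2ccccc2)[CH2:4][O:1]1`. One new bond forms, C4-O1, and it closes a ring through N2, C7 and C3. In the same step N2-C4 drops to a single bond, C3-O1 drops to a single bond, and C7-C3 rises to a double bond.

The one variation is the group on C3, as the two reactants show: `[CH2:4]=[N+:2](c1ccccc1)[C-:7](C#N)[C:3](=[O:1])COC(C)=O` and `[CH2:4]=[N+:2](c1ccccc1)[C-:7](C#N)[C:3](=[O:1])CC#N`. Both groups reach C3 through a methylene carbon, and that carbon carries an acetoxy group in one member and a cyano group in the other. C3 keeps the same neighbours as drawn and stands directly beside O1, one end of the new bond. C4, the other end, lies three bonds from C3 along the chain through C7 and N2.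

What does this change do to the barrier, what does it do at the transition state, and what does it do to the energy of the ring product? Unless the sentence names something else, read every energy as electronic energy at ωB97M-V/def2-TZVP on geometries from B3LYP-D3(BJ)/def2-SVP in the gas phase and every barrier as measured from the reactant at its lowest located minimum. On that footing, going from the cyanomethyl member to the acetoxymethyl member lowers the barrier in electronic energy above the reactant at its lowest located minimum at ωB97M-V/def2-TZVP//B3LYP-D3(BJ)/def2-SVP in the gas phase by 2.9 kcal/mol, from 5.9 kcal/mol to 3.0 kcal/mol.

Now the transition state of each member. Charges are IAO charges and bond orders are Wiberg bond orders in the IAO basis, at B3LYP-D3(BJ)/def2-SVP. The group stands next to O1, and the first thing to ask about is the pair of atoms that C4-O1 joins. What charge does each end carry at the saddle point? In the calculation, the two members are about the same in the charge on C4 and the charge on O1, all at the transition state. How far along the path does each saddle point stand? Here the transition state is early in both members.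

Where does each path end, once C4-O1 has closed the ring? For the two products, the reaction energy in electronic energy between the reactant and the product, each at its lowest located minimum at ωB97M-V/def2-TZVP//B3LYP-D3(BJ)/def2-SVP in the gas phase for the acetoxymethyl member, -12.7 kcal/mol, is lower than that for the cyanomethyl member, -8.8 kcal/mol.

A last question is how the two barriers stand on the energies of the geometry optimisation itself. There, the barrier in electronic energy above the reactant at its lowest located minimum at B3LYP-D3(BJ)/def2-SVP in the gas phase for the cyanomethyl member, 7.8 kcal/mol, is higher than that for the acetoxymethyl member, 4.4 kcal/mol.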